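The forecaster thought at once of a sigmatropic shift of the allyl vinyl ether `C=C(C)OC/C=C/C(OC)OC`, without any intermediate. The drawn structures allow that reading. In the labelled reactant `COC(OC)/[CH:4]=[CH:5]/[CH2:8][O:7][C:2](C)=[CH2:6]`, C6 is the methylene end of the enol ether, C2 carries the methyl group and O7, and O7 is joined through C8 to the alkene C5 and C4. C4 bears the dimethoxymethyl group. On the way to `[CH2:8]=[CH:5][C@@H:4]([CH2:6][C:2](C)=[O:7])C(OC)OC`, C6-C4 forms and O7-C8 breaks. C2-O7 rises to a double bond and C8-C5 rises to a double bond. C6-C2 drops to a single bond and C5-C4 drops to a single bond. The reacting atoms C6, C2, O7, C8, C5 and C4 make a ring of six atoms at the transition state, and its shape is a boat.

On the barrier, the forecaster reasoned that the methyl group on C2 would ease the reaction slightly by supporting the developing carbonyl group. It reasoned that the boat would cost extra over a chair, and that the acetal group on C4 would add to that cost. The barrier was therefore expected to lie above what a chair would give for the parent ether. On the geometry, the forecaster pictured a carbon-oxygen bond already clearly stretched, and it thought the new carbon-carbon contact would still be long. It argued that the boat and the substituent on C4 would both push the forming bond somewhat longer. To the forecaster both changes would be partial and of like extent, so the transition state should be central.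

The calculation begins with the saddle point itself, which is identified by a single imaginary frequency of 423i cm-1. Within that mode, of the stretching of the two forming and breaking bonds in the imaginary mode, O7-C8 makes up 58%. The forming bond comes next: the optimised structure has C6-C4 measuring 2.39 Å at the transition state, against C6-C4 measuring 1.55 Å at the product end of the path. On that distance, the blind forecast of 2.30 Å for C6-C4 at the transition state was 0.09 Å too short, which counts as a hit. The breaking bond is found with O7-C8 measuring 1.93 Å, set beside O7-C8 measuring 1.42 Å at the reactant end of the path. The blind forecast of 1.95 Å for O7-C8 at the transition state was 0.02 Å too long, which counts as a hit.

Lengths alone do not say how far each bond has come, and for that question bond orders are needed; by bond order is meant the Wiberg bond order in the IAO basis, by charge the IAO charge, at B3LYP-D3(BJ)/def2-SVP. The two bonds of the drawn change carry a C6-C4 bond order of 0.29 at the transition state and an O7-C8 bond order of 0.42. The four bonds of the ring that only change their order stand between single and double: the calculation assigns a C2-O7 bond order of 1.37 and a C8-C5 bond order of 1.39 on one side. On the other side it assigns a C6-C2 bond order of 1.49 and a C5-C4 bond order of 1.51. Expressed as progress, C6-C4 stands at 30% of its change in bond order, and O7-C8 stands at 55% of its change in bond order. By this measure the breaking bond is further along than the forming bond, whereas the forecaster had expected changes of like extent. For the pair as a whole, on average the two forming and breaking bonds stand at 43% of their change in bond order. Where the saddle point lies between the two ends of the path is then the question: the blind forecast that the transition state would be central holds: the transition state is central. As to the course of the path, the path has a single stage.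

The charges on the atoms of the breaking bond can be followed from the reactant. O7 carries a charge of -0.34 e on O7 at the reactant end of the path and a charge of -0.43 e on O7 at the transition state. C8 has a charge of -0.04 e on C8 at the reactant end of the path and a charge of -0.12 e on C8 at the transition state.

Energies come last, and their convention has to be fixed: the level is ωB97M-V/def2-TZVP//B3LYP-D3(BJ)/def2-SVP in the gas phase and the energies are given in electronic energy, unless something else is named; a barrier is counted from the minimum at the reactant end of the path. The step ends with a reaction energy in electronic energy between the minima at the two ends of the path at ωB97M-V/def2-TZVP//B3LYP-D3(BJ)/def2-SVP in the gas phase that comes to -17.0 kcal/mol. A continuum model was also tried on the climb: going from the gas phase to the SMD (solvation model based on density) continuum model of acetonitrile at B3LYP-D3(BJ)/def2-SVP, in electronic energy, moves the barrier, counted from the reactant at its lowest located minimum, by 0.5 kcal/mol, which counts as about the same. Going from the gas phase to the SMD (solvation model based on density) continuum model of toluene at B3LYP-D3(BJ)/def2-SVP, in electronic energy, moves the barrier, counted from the reactant at its lowest located minimum, by 0.2 kcal/mol, which counts as about the same. The choice of functional was tested on fixed geometries, and one of the alternatives yields a barrier in electronic energy above the minimum at the reactant end of the path at M06-2X/def2-TZVP//B3LYP-D3(BJ)/def2-SVP in the gas phase that comes to 36.3 kcal/mol. The reference treatment leads to a barrier in electronic energy above the minimum at the reactant end of the path at ωB97M-V/def2-TZVP//B3LYP-D3(BJ)/def2-SVP in the gas phase that comes to 34.9 kcal/mol. Against this figure, the blind forecast of 31.0 kcal/mol for the barrier in electronic energy above the minimum at the reactant end of the path at ωB97M-V/def2-TZVP//B3LYP-D3(BJ)/def2-SVP in the gas phase was 3.9 kcal/mol too low.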